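Notes for later, starting from the drawing: `C[C:5](O[C:2](C)(O)[CH:6](C)[OH:8])=[O:1]>>C[C:5]1([OH:1])O[C:2]1(C)O.C[CH:6]=[O:8]`. The reactant `C[C:5](=[O:1])O[C:2](C)(O)[CH:6](C)[OH:8]` is an acetate ester: its carbonyl carbon C5 carries a methyl group, the double-bonded O1 and the ester oxygen. That ester oxygen sits on C2, which also bears a methyl group, a hydroxyl group and C6. Next door, C6 carries one hydrogen, a methyl group and a second hydroxyl group, made up of O8 and H8. The steps classed with this one are steps that start from one molecule, taken from two public data sets and computed anew; they share one pattern of bonds with it: a carbon-carbon bond forms, a hydrogen-oxygen bond forms, a carbon-carbon bond breaks, a hydrogen-oxygen bond breaks, a carbon-oxygen single bond becomes a double bond and a carbon-oxygen double bond becomes a single bond. The class takes in which changing bonds share an atom and leaves out all else in a structure; in size the members go up to 10 non-hydrogen atoms.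

On the named atoms, the step goes like this. C2-C5 forms, joining the two carbons that flank the ester oxygen. C2-C6 breaks, and that separates the fragment holding O8 from C2. H8 passes across: O8-H8 breaks and O1-H8 forms. C6-O8 rises to a double bond, and C5-O1 drops to a single bond. At the saddle point the reacting atoms form a ring of six atoms, running C2, C5, O1, H8, O8, C6 and back to C2.

Two molecules come out. One is acetaldehyde, `C[CH:6]=[O:8]`, with C6 now an aldehyde carbon and O8 its carbonyl oxygen. The other, `C[C:5]1([OH:1])O[C:2]1(C)O`, has a new three-membered ring of C2, C5 and the old ester oxygen, and C2 and C5 each bear a methyl group and a hydroxyl group on that ring.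

Both barriers are electronic energies in the gas phase, counted from the minimum at the reactant end of the path, on geometries from B3LYP-D3(BJ)/def2-SVP. The barrier of this step: 73.3 kcal/mol at B3LYP/def2-SVP; 71.6 kcal/mol at B3LYP-D3(BJ)/def2-SVP; the move, -1.7 kcal/mol. The class's own record, 178 steps computed alike: a median move of -0.9 kcal/mol, eight of ten from -1.9 kcal/mol to 0.0 kcal/mol: this step lies inside that span. Here the allowance outweighs the class's median move, -0.9 kcal/mol; for a next step of this class computed alike, add the class's median to its barrier at B3LYP/def2-SVP and allow 1.0 kcal/mol either way for the barrier at B3LYP-D3(BJ)/def2-SVP: eight of ten or more of the counted steps lay inside. This step's own two misses: 1.7 kcal/mol with nothing added, 0.8 kcal/mol with the median added (72.4 kcal/mol against 71.6 kcal/mol); the second is within the allowance. The 178 steps counted include this step.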